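First sight of the structures: `N#Cc1ccc([C:8](=[O:9])[SiH3:3])cc1>>N#Cc1ccc([C:8][O:9][SiH3:3])cc1`. The forecaster thought that silicon should be a good group to shift here. The step drawn here, read from left to right, is a 1,2-shift of silicon from carbon to oxygen in an acylsilane.

I read the drawing before anything else. On the left, C8 carries the aryl ring, O9 and the silyl group. The aryl ring has six carbons. The cyano group sits on that ring, opposite the carbon that carries the acyl group. Silicon carries three hydrogens. On the right, C8 keeps the ring and O9, and nothing else. Si3 now sits on O9. So three bonds concern me. Si3-O9 forms. Si3-C8 breaks. C8-O9 drops to a single bond.

Now I follow the forecaster's line, one step at a time. The forecaster reasoned that silicon would tolerate a bridging arrangement between C8 and O9. It reasoned that the new silicon-oxygen bond would be much stronger than the silicon-carbon bond it would replace, and that this would pay back a lot of the cost of making the carbene. Even so, the product should lie well above the acylsilane. The forecaster judged a divalent carbon with one oxygen donor and one aryl group to be a high-energy species. It argued that the cyano group would pull electron density out of the ring, and that the ring would then donate less into the empty orbital of the carbene centre. That should nudge the barrier up a little.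

Next, the geometry of the saddle point. The forecaster concluded that the step would be clearly uphill. The transition state should then look more like the carbene than like the acylsilane. It expected a late transition state. Si3-C8 should be stretched well past a normal single bond, and Si3-O9 should be only a little longer than a normal one.

That is the whole line. I turn to the calculation and take one item at a time.

The energies need their terms. Barriers are counted from the minimum at the reactant end of the path; unless something else is named they are given in free energy (harmonic, 1 M), in the gas phase, at ωB97M-V/def2-TZVP//B3LYP-D3(BJ)/def2-SVP.

The climb is my opening question. The calculation gives a barrier of 29.7 kcal/mol in free energy (harmonic, 1 M) above the minimum at the reactant end of the path at ωB97M-V/def2-TZVP//B3LYP-D3(BJ)/def2-SVP in the gas phase. The blind forecast of 31.0 kcal/mol for the barrier in free energy (harmonic, 1 M) above the minimum at the reactant end of the path at ωB97M-V/def2-TZVP//B3LYP-D3(BJ)/def2-SVP in the gas phase came out 1.3 kcal/mol too high, which counts as a hit.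

I note the other end of the step. Across the whole path there stands a reaction energy of 26.3 kcal/mol in free energy (harmonic, 1 M) between the minima at the two ends of the path at ωB97M-V/def2-TZVP//B3LYP-D3(BJ)/def2-SVP in the gas phase.

On to the saddle point itself. It carries a single imaginary frequency of 137i cm-1. That mode involves both bonds on my list. Si3-O9 makes up 32% of the stretching of the two forming and breaking bonds in the imaginary mode. Si3-C8 makes up 68% of the stretching of the two forming and breaking bonds in the imaginary mode. Along the path the bonds change in one stage.

I take the bond that breaks. The optimised structure opens with Si3-C8 measuring 1.95 Å at the reactant end of the path. The saddle point has Si3-C8 measuring 2.05 Å at the transition state. The forecast of 2.25 Å for Si3-C8 came out 0.20 Å too long.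

I turn to the bond that forms. The product side has Si3-O9 measuring 1.73 Å at the product end of the path. The saddle point has Si3-O9 measuring 1.83 Å at the transition state. The forecast of 1.90 Å for Si3-O9 came out 0.07 Å too long, which counts as a hit.

Lengths are done. For the electrons I need a scale. Charges are IAO charges and bond orders are Wiberg bond orders in the IAO basis, at B3LYP-D3(BJ)/def2-SVP.

I go atom by atom. Silicon comes from Si3 with a charge of 0.54 e at the reactant end of the path and arrives at Si3 with a charge of 0.81 e at the transition state. The carbon comes from C8 with a charge of 0.13 e at the reactant end of the path and arrives at C8 with a charge of 0.03 e at the transition state. The oxygen comes from O9 with a charge of -0.37 e at the reactant end of the path and arrives at O9 with a charge of -0.47 e at the transition state.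

One question remains: how far along is this saddle point? The structure there has a bond order of 0.45 for Si3-O9, a bond order of 0.48 for Si3-C8 and a bond order of 1.54 for C8-O9. Si3-O9 stands at 63% of its change in bond order. Si3-C8 stands at 50% of its change in bond order. On average the two forming and breaking bonds stand at 56% of their change in bond order. The blind forecast that the transition state would be late does not hold: the transition state is central.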